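The structures as drawn: `C[Si](C)(C)[C@H:8]1[CH:7]=[CH:3][O:6]1>>C[Si](C)(C)/[CH:8]=[CH:7]\[CH:3]=[O:6]`.

On the left, C8 carries the trimethylsilyl group and one hydrogen, and it is bonded to O6 and to C7. C7 and C3 carry one hydrogen each and share the ring double bond. C3 is bonded to O6, and that closes a four-membered ring of O6, C3, C7 and C8. C8 is drawn as a stereocentre on the left. O6 has two carbon neighbours on the left, C3 and C8, and one on the right, C3. The silicon stays on C8 on both sides of the arrow, and its three methyl groups take no part in the bonds that change.

Which bonds must change to get from left to right? O6-C8 breaks, and no new bond forms between atoms that were apart. O6-C3 rises to a double bond, C7-C8 rises to a double bond, and C3-C7 drops to a single bond. Cutting the ring at O6-C8 leaves a chain of four atoms, C8, C7, C3 and O6, so the ring atoms keep their sequence. The right side is a conjugated aldehyde with the silyl group at the far end of the chain from the oxygen.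

As drawn, from left to right, this step is a four-electron ring opening of a 2H-oxete.

What would one forecast from these structures alone? The forecaster reasoned that the breaking bond and the ring double bond would reorganise together in a single twist. It concluded that one transition state should join the two ends in a single continuous stage. The forecaster reasoned that opening the four-membered ring and gaining a carbonyl bond should make the step strongly exothermic. It inferred that the transition state should therefore be early. The forecaster expected O6-C8 to be only moderately stretched at the top of the barrier. The silyl group on C8 was thought to weaken the neighbouring carbon-oxygen bond. The forecaster argued that the barrier should therefore lie under that of the same ring without silicon.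

Now to the path itself, and to the terms in which it is told. Unless something else is named, an energy here is an electronic energy at B3LYP-D3(BJ)/def2-SVP in the gas phase, and a barrier is counted from the minimum at the reactant end of the path. The charges are IAO charges and the bond orders are of Wiberg's kind, in the IAO basis.

Which length and which height belong to the ring at the opening stop on the path? The bond to look at is the one that breaks. The calculation finds that 2% into the stretch of the path in which the bonds change, the electronic energy at B3LYP-D3(BJ)/def2-SVP in the gas phase stands at 4.8 kcal/mol above the minimum at the reactant end of the path; O6-C8 is 1.61 Å long (bond order 0.86).

The next stop lies further along, and the question stays the same: how long is O6-C8 there, what is its bond order, and how high does the energy stand? On the computed path, 50% into that stretch the energy stands at 23.2 kcal/mol; O6-C8 is 1.97 Å long (bond order 0.61).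

At 50% of that stretch the path is not yet at its end: the energy there lies 53.2 kcal/mol above the minimum at the product end of the path.

The step as a whole has a reaction energy of -30.0 kcal/mol in electronic energy between the minima at the two ends of the path at B3LYP-D3(BJ)/def2-SVP in the gas phase.

Where, then, is the top of the climb? The transition state lies at 56% of the stretch of the path in which the bonds change. The blind forecast that the transition state would be early does not hold: judged by how far the bond changes have come, the transition state is central.

How high is that top? The climb comes out as a barrier of 23.8 kcal/mol in electronic energy above the minimum at the reactant end of the path at B3LYP-D3(BJ)/def2-SVP in the gas phase, next to a barrier of 26.6 kcal/mol in electronic energy above the minimum at the reactant end of the path at ωB97M-V/def2-TZVP//B3LYP-D3(BJ)/def2-SVP in the gas phase. The blind forecast of 22.0 kcal/mol for the barrier in electronic energy above the minimum at the reactant end of the path at B3LYP-D3(BJ)/def2-SVP in the gas phase lies 1.8 kcal/mol under the calculated value and counts as a hit.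

And what is the shape of the path as a whole? The blind forecast that the path would run in one stage holds: the path has a single stage.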